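`O=[C:8]=[C:9](F)F.CC(C)[C:2]#[C:1]C`

A student asks: which bonds change when this ketene and this alkyne react, and in what order?

Two bonds have to be made, C9-C1 and C8-C2, and the drawing holds them both: `O=[C:8]=[C:9](F)F.CC(C)[C:2]#[C:1]C>>CC(C)[C:2]1=[C:1](C)[C:9](F)(F)[C:8]1=O`. A word on the yardstick before we go on: the bond orders are of Wiberg's kind, in the IAO basis. No bond is drawn as broken outright. C9-C8 drops to a single bond, and C2-C1, a triple bond on the left of the drawing, stands as a double bond on the right.

Let us read the partners one at a time. In `O=[C:8]=[C:9](F)F`, C8 carries the oxygen and is double-bonded to C9, which carries the two fluorines. In `CC(C)[C:2]#[C:1]C`, C2 carries the isopropyl group, C1 carries the methyl group, and the triple bond joins the two. The molecule on the right, `CC1=C(C(C)C)C(=O)C1(F)F`, holds a ring of four carbon atoms. Going round that ring in `CC(C)[C:2]1=[C:1](C)[C:9](F)(F)[C:8]1=O` one meets C8, C2, C1 and C9, with the oxygen still on C8 and the two fluorines still on C9.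

The step drawn here, read from left to right, is a [2+2] cycloaddition of a ketene with an alkyne to a cyclobutenone. The path has a single stage.

Now let us follow the reaction along its path from the reactant end. For the numbers on the way, unless something else is named, an energy here is an electronic energy at B3LYP-D3(BJ)/def2-SVP in the gas phase and a barrier is counted from the complex of the two partners. Take the atom pairs C9 with C1 and C8 with C2. In the calculation, the point at 1% of the stretch of the path in which the bonds change has an electronic energy at B3LYP-D3(BJ)/def2-SVP in the gas phase of 2.1 kcal/mol above the complex of the two partners, with 2.93 Å for C9-C1 (bond order 0.01), 2.39 Å for C8-C2 (0.11).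

Where does the transition state lie? The transition state is reached at 16% of the stretch of the path in which the bonds change. How high does it stand? Here the climb comes out as a barrier of 4.6 kcal/mol in electronic energy above the complex of the two partners at B3LYP-D3(BJ)/def2-SVP in the gas phase. Beside it stands a barrier of 6.4 kcal/mol in electronic energy above the complex of the two partners at ωB97M-V/def2-TZVP//B3LYP-D3(BJ)/def2-SVP in the gas phase.

How far have the two forming bonds come at that saddle point? At the transition state the two forming bonds stand, on average, at 20% of their change in bond order; under 40% counts as early and over 60% as late, so it is early; the per cent of the stretch measures something else, the place on the way. Which of the two has come further? At the transition state, C8-C2 is further along than C9-C1.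

Do C9-C1 and C8-C2 change together or one after the other? Along the path C9-C1 lags behind C8-C2. In numbers, C8-C2 reaches half of its change at 22% of the stretch of the path in which the bonds change, and C9-C1 reaches half of its change at 67% of that stretch.

Look again at C8 and C2, then at C9 and C1. Next, the point at 24% of the stretch of the path in which the bonds change has an electronic energy at B3LYP-D3(BJ)/def2-SVP in the gas phase of 3.2 kcal/mol above the complex of the two partners, with 2.70 Å for C9-C1 (bond order 0.16), 1.69 Å for C8-C2 (0.61). The path goes on beyond the point at 24% of that stretch: the energy there is still 72.3 kcal/mol above the minimum at the product end of the path. For the whole step the calculation gives a reaction energy of -69.1 kcal/mol in electronic energy between the minima at the two ends of the path at B3LYP-D3(BJ)/def2-SVP in the gas phase.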